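`N#C[C:6]1=[C:10](C#N)[C@H:9]2[CH2:4][CH2:1][C@@H:7]1[CH:5]=[C:3]2c1ccc(Br)cc1`

C9-C4 and C7-C1 to break, C1-C4 to become a double bond: those are the bonds to start from in `N#C[C:6]1=[C:10](C#N)[C@H:9]2[CH2:4][CH2:1][C@@H:7]1[CH:5]=[C:3]2c1ccc(Br)cc1>>N#C[c:6]1[c:10](C#N)[cH:9][c:3](-c2ccc(Br)cc2)[cH:5][cH:7]1.[CH2:4]=[CH2:1]`.

As drawn, from left to right, this step is a retro-Diels-Alder loss of an alkene from a bicyclooctadiene to an arene.

The reactant `N#C[C:10]1=[C:6](C#N)[C@H:7]2[CH:5]=[C:3](c3ccc(Br)cc3)[C@@H:9]1[CH2:4][CH2:1]2` is a bicycle with two bridgeheads, C9 and C7, each bearing one hydrogen. Three two-carbon bridges join them. One bridge is C10-C6, a double bond as drawn, with a cyano group on each of its two carbons; C10 is bonded to C9, and C6 to C7. Another bridge is C3-C5, also a double bond as drawn, with C3 bonded to C9 and C5 bonded to C7. C3 bears a para-bromophenyl group and C5 bears one hydrogen. The remaining bridge is C4-C1, two methylene carbons joined by a single bond, with C4 bonded to C9 and C1 bonded to C7.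

In this one step the methylene bridge comes off both bridgeheads: C9-C4 breaks and C7-C1 breaks. C1-C4 rises to a double bond, and the two carbons leave as ethylene, `C=C`, each with its two hydrogens. No pair of atoms that is unbonded in the reactant ends up bonded. C9 stays bonded to C10, C3 and its hydrogen; C7 stays bonded to C6, C5 and its hydrogen. C9-C10, C9-C3, C6-C7 and C7-C5 gain double-bond character, while C10-C6 and C5-C3 go from drawn double bonds to ring bonds of the arene. The bromine, the cyano groups and the bromophenyl ring carry no bond that changes.

What is new in `N#C[c:6]1[cH:7][cH:5][c:3](-c2ccc(Br)cc2)[cH:9][c:10]1C#N` is the benzene ring of C6, C10, C9, C3, C5 and C7: C6 and C10 bear the cyano groups on neighbouring positions, C3 bears the para-bromophenyl group, and C9, C5 and C7 bear one hydrogen each.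

B3LYP-D3(BJ)/def2-SVP, gas phase, for energies, geometries and harmonic frequencies alike; in this class one molecule passes through the saddle point, and both barriers count from the reactant at its lowest located minimum.

Added here is the change in zero-point energy, the energy that a molecule's vibrations keep even at absolute zero.

The barrier goes from 30.9 kcal/mol in electronic energy to 28.0 kcal/mol with zero-point energy: by -2.9 kcal/mol.

113 reactions of the class are counted: their median correction is -2.7 kcal/mol, and four of five run from -3.0 kcal/mol to -2.5 kcal/mol.

For a further reaction of the class: its electronic barrier less 2.7 kcal/mol, margin 0.3 kcal/mol: enough in at least four of five counted reactions.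

What the median correction gives here, 28.2 kcal/mol, misses the computed 28.0 kcal/mol by 0.2 kcal/mol: inside the margin.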